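`[H]/N=C(/C)[C:1](C)([CH:7]=[C:9]=[CH2:6])[CH3:2]`

Let us put the bonds on the board, one at a time. C6-H2 forms. C2-H2 breaks. C1-C7 breaks. Around these, C1-C2 rises to a double bond, C9-C7 rises to a triple bond, and C6-C9 drops to a single bond.

The whole step is `[H]/N=C(/C)[C:1](C)([CH:7]=[C:9]=[CH2:6])[CH3:2]>>[CH3:6][C:9]#[CH:7].[H]/N=C(/C)[C:1](C)=[CH2:2]`. We start from `[H]/N=C(/C)[C:1](C)([CH:7]=[C:9]=[CH2:6])[CH3:2]`. In it C1 is a quaternary carbon: it carries the imine carbon, two methyl groups and the allenyl group through C7. One of those methyl groups is C2, and H2 is one of its hydrogens. C6 is the terminal methylene end of the allene, with C9 as the central carbon between C6 and C7. We end with two molecules, the alkyne `[CH3:6][C:9]#[CH:7]` and the imine `[H]/N=C(/C)[C:1](C)=[CH2:2]`, which now holds a carbon-carbon double bond next to its carbon-nitrogen double bond.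

We trace the atoms that take part: C1, C2, H2, C6, C9, C7, and back to C1. At the saddle point these reacting atoms form a ring of six atoms. The saddle point and the minima on both sides of it were optimised at B3LYP-D3(BJ)/def2-SVP, and every other level we write down is a single point on those structures.

What do we want to know? How high is the barrier, and how does the number differ when we take it at another level? Before any energy goes on the board we fix the convention: energies are given in electronic energy at B3LYP-D3(BJ)/def2-SVP in the gas phase, unless something else is named, and a barrier is counted from the minimum at the reactant end of the path.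

We begin with the dispersion term, where the calculation finds that at B3LYP-D3(BJ)/def2-SVP, in electronic energy, the D3(BJ) dispersion term lowers the barrier, counted from the minimum at the reactant end of the path, by 1.2 kcal/mol.

Next we leave this level for the first of the two triple-zeta levels, and here going from B3LYP-D3(BJ)/def2-SVP to M06-2X/def2-TZVP//B3LYP-D3(BJ)/def2-SVP, in electronic energy in the gas phase, raises the barrier, counted from the minimum at the reactant end of the path, by 3.9 kcal/mol.

For the second of them, going from B3LYP-D3(BJ)/def2-SVP to ωB97M-V/def2-TZVP//B3LYP-D3(BJ)/def2-SVP, in electronic energy in the gas phase, raises the barrier, counted from the minimum at the reactant end of the path, by 5.9 kcal/mol.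

Now the barriers themselves, written out side by side in one line for this saddle point: the barrier in electronic energy above the minimum at the reactant end of the path in the gas phase, always with the saddle point and the minima on both sides as optimised at B3LYP-D3(BJ)/def2-SVP, comes to 56.6 kcal/mol at B3LYP-D3(BJ)/def2-SVP, 57.8 kcal/mol at B3LYP/def2-SVP, 60.6 kcal/mol at M06-2X/def2-TZVP and 62.5 kcal/mol at ωB97M-V/def2-TZVP.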